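Two groups sit on the two-carbon chain in `CS[C:7](=[S:8])[O:4][CH2:5][CH2:2]F>>CS[C:7]([SH:8])=[O:4].F[CH:2]=[CH2:5]`: a fluorine on C2, and on C5 the oxygen O4, which ties the chain to the thiocarbonyl carbon C7. As drawn, from left to right, this step is a Chugaev elimination.

The reactant is a single molecule, and no other partner appears on the left of the arrow. On one side of O4 stands the fluoroethyl chain. On the other side stands C7, which carries the sulfur S8 through a double bond and a methylthio group through a single bond. C2 bears the fluorine and two hydrogens, one of them H2, the hydrogen that changes places. C5 is a methylene carbon with two hydrogens, bonded to O4 and C2. The methylthio group stays on C7 from left to right, and the fluorine stays on C2.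

At the saddle point the reacting atoms H2, S8, C7, O4, C5 and C2 form a ring of six atoms. One molecule on the left gives two on the right. H2 leaves C2 for the sulfur: the H2-C2 bond breaks and the H2-S8 bond forms. The C5-O4 bond breaks, which parts the chain from the oxygen. C2-C5 rises to a double bond, giving the fluoroethene `[CH2:5]=[CH:2]F`, with the fluorine on C2 and C5 as a methylene end. O4-C7 rises to a double bond and C7-S8 drops to a single bond, giving `CS[C:7](=[O:4])[SH:8]`, with S8 now bearing the former H2.

The geometries come from B3LYP-D3(BJ)/def2-SVP; the barriers, electronic energies in the gas phase, count from the reactant at its lowest located minimum. At M06-2X/def2-TZVP this step's barrier is 52.3 kcal/mol, at ωB97M-V/def2-TZVP 49.9 kcal/mol: a move by -2.4 kcal/mol. Its class, 105 steps computed alike, has a median of -1.6 kcal/mol for that change, with eight of ten from -2.0 kcal/mol to -1.1 kcal/mol: this step lies under the lower end of that span. A next step of this class computed alike: its barrier at M06-2X/def2-TZVP plus the class's median, give or take 0.5 kcal/mol, is what to expect at ωB97M-V/def2-TZVP: it held in eight of ten or more of these steps. For this step the sum is 50.7 kcal/mol and the barrier at ωB97M-V/def2-TZVP 49.9 kcal/mol: 0.8 kcal/mol apart, outside the allowance; taken as it is, the barrier at M06-2X/def2-TZVP misses that at ωB97M-V/def2-TZVP by 2.4 kcal/mol; this step is itself among the 105 steps counted.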